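Which bonds are new and which are gone between the two structures of this step, and what does each atom at the new bond carry? On the left of `CO/[C:6](=[N:3]\C)[N-:4][N+:9]#[C:7]c1ccccc1>>CO[c:6]1[n:3](C)[c:7](-c2ccccc2)[n:9][n:4]1`, a phenyl ring sits on C7 and a methyl group on N3, the two atoms of the new bond, and a methoxy group sits on C6, next to N3. As drawn, from left to right, this step is a ring closure of an N-imidoyl nitrile imine to a 4H-1,2,4-triazole. The left-hand molecule is an open chain, neutral overall: C7 is triply bonded to N9, which bears a formal positive charge; N9 is joined to N4, which bears a formal negative charge; N4 is singly bonded to C6, and C6 is doubly bonded to N3. The right-hand molecule is an uncharged five-membered ring, with C6, N3, C7, N9 and N4 as its atoms. The one new bond is C7-N3, which closes that ring; no bond is gone. In the Kekulé drawing of the ring, N4-C6 rises to a double bond, C6-N3 drops to a single bond, and C7-N9 goes from triple to double. The geometries come from B3LYP-D3(BJ)/def2-SVP and stay the same at both levels; all energies are electronic energies in the gas phase; reaction energies are differences between the reactant and the product, each at its lowest located minimum. The reaction energy of this step is -50.5 kcal/mol at B3LYP-D3(BJ)/def2-SVP, -48.6 kcal/mol at B3LYP-D3(BJ)/def2-TZVP: a shift of +1.9 kcal/mol. Among the 65 steps counted for this class, the shift has its median at +1.7 kcal/mol; +1.0 kcal/mol to +2.2 kcal/mol holds eight of ten; this step is among those counted and lies inside that span. For a further step of this class, the estimate of the reaction energy at B3LYP-D3(BJ)/def2-TZVP is the value at B3LYP-D3(BJ)/def2-SVP plus 1.7 kcal/mol, with a margin of 0.7 kcal/mol, that span's farthest reach from its median; such a margin covers the move from one level to the other and says nothing of the error left at the second. Applied to this step, the rule turns -50.5 kcal/mol into -48.8 kcal/mol (plus 1.7 kcal/mol); at B3LYP-D3(BJ)/def2-TZVP the calculation gives -48.6 kcal/mol, a gap of 0.2 kcal/mol, inside the margin; if the 1.7 kcal/mol is left out, the gap comes to 1.9 kcal/mol. On the same geometries the more reliable ωB97M-V/def2-TZVP gives this step a reaction energy of -58.2 kcal/mol.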